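Notes to self on the oxazole ring opening, forecast against calculation.

What the forecaster could see: the two drawn structures, the list of bonds that change, the level, the medium and the questions asked. What it could not see: any energy, any length, any bond order from the calculation itself.

The structures. The reactant is `O[c:5]1[n:8][cH:3][o:7][cH:6]1`, a five-membered ring with a hydroxyl group on C5. Going round the ring: C5, N8, C3, O7, C6, and back to C5. C3 carries a hydrogen and sits between the two heteroatoms. The product is `O[C:5]([N+:8]#[CH:3])=[CH:6][O-:7]`, an open chain. As drawn, N8 carries the positive formal charge and O7 the negative one. Only one bond is cut: O7-C3 breaks. Nothing new forms. In the product drawing N8 still holds on to C5, C6 still holds on to O7, and the C3 end now hangs off N8 alone. The five ring atoms are also the reacting atoms at the transition state.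

The forecast, in short. The forecaster reasoned that the whole step is the stretching of this one ring bond while the remaining electrons rearrange around it. It reasoned that the product would carry separated charges with no surroundings to steady them, and that it should therefore lie high above the cyclic reactant. The forecaster thought that the hydroxyl group and the conjugation of the oxygen end could help somewhat, but it expected that help to fall short of what the ring gives up on opening. The forecaster concluded that a costly step of this kind should have a transition state resembling the product. It expected the breaking bond to be stretched past an ordinary single-bond length there, yet it guessed that the two ends would still be short of complete separation. For the barrier, the forecaster argued that the cost should combine the stabilization lost from the ring with the price of making charges in vacuum.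

Now the calculation, geometry before energy. On the course of the opening, the path has a single stage. The ring starts with O7-C3 at 1.34 Å at the reactant end of the path, and the saddle point has O7-C3 at 2.45 Å at the transition state. The vibrational analysis at that point gives a single imaginary frequency of 205i cm-1.

A word on terms for what comes next: by bond order is meant the Wiberg bond order in the IAO basis, by charge the IAO charge, at B3LYP-D3(BJ)/def2-SVP. The calculation gives a bond order of 0.23 for O7-C3 at the transition state, and O7-C3 has covered 86% of the way to its product bond order. For the neighbouring bonds the calculation gives a bond order of 1.92 for C3-N8, a bond order of 1.11 for C5-C6 and a bond order of 1.73 for C6-O7. Charges at the two ends of the cut bond are worth writing down too. On the oxygen the calculation puts a charge of -0.24 e on O7 at the reactant end of the path and then a charge of -0.38 e on O7 at the transition state. On the carbon it puts a charge of 0.17 e on C3 at the reactant end of the path and then a charge of -0.07 e on C3 at the transition state.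

Energies. Convention for these notes: what follows is electronic energy at ωB97M-V/def2-TZVP on geometries from B3LYP-D3(BJ)/def2-SVP in the gas phase wherever nothing else is named, with each barrier counted from the minimum at the reactant end of the path. How high is the climb? Across the three methods used, the same saddle point gives a barrier in electronic energy above the minimum at the reactant end of the path in the gas phase of 53.1 kcal/mol at B3LYP-D3(BJ)/def2-SVP, 62.2 kcal/mol at M06-2X/def2-TZVP and 60.7 kcal/mol at ωB97M-V/def2-TZVP. For the open-chain minimum the calculation gives a reaction energy of 57.4 kcal/mol in electronic energy between the minima at the two ends of the path at ωB97M-V/def2-TZVP//B3LYP-D3(BJ)/def2-SVP in the gas phase.

Verdicts, item by item. On where the saddle point lies along the path: the blind forecast that the transition state would be late holds: the transition state is late. On the breaking bond: the blind forecast of 2.05 Å for O7-C3 at the transition state came out 0.40 Å too short. On the height of the climb: the blind forecast of 45.0 kcal/mol for the barrier in electronic energy above the minimum at the reactant end of the path at ωB97M-V/def2-TZVP//B3LYP-D3(BJ)/def2-SVP in the gas phase came out 15.7 kcal/mol too low.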